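`[CH:6]#[N+:1][S-:7].C[C:9](C)=[CH:4]C=O>>C[C:9]1(C)[CH:6]=[N:1][S:7][C@@H:4]1C=O`

`[CH:6]#[N+:1][S-:7].C[C:9](C)=[CH:4]c1c(F)c(F)c(F)c(F)c1F>>C[C:9]1(C)[CH:6]=[N:1][S:7][C@@H:4]1c1c(F)c(F)c(F)c(F)c1F`

The two reactions drawn here belong to one class: read from left to right, each is a 1,3-dipolar cycloaddition of a nitrile sulfide to an alkene.

The single change between the two structures is the group on C4: a formyl group in the formyl member, a pentafluorophenyl group in the pentafluorophenyl member. The formyl group is a carbon atom bearing a hydrogen and a doubly bonded oxygen. The pentafluorophenyl group is a benzene ring with fluorine on five of its carbons, joined to C4 through the sixth. In both members C4 is an alkene carbon with one hydrogen, and its partner in the double bond, C9, carries two methyl groups. The other reactant is the same in both members: the parent nitrile sulfide, a chain of three heavy atoms, C6, N1 and S7, with one hydrogen on C6, a triple bond C6-N1, a formal positive charge on N1 and a formal negative charge on S7. In both reactions two bonds form, C6-C9 and S7-C4. C9-C4 drops to a single bond, and C6-N1, triple in the reactant, is drawn double in the product. As drawn, no bond breaks. The varied group sits on an atom that gains a bond: C4, the partner of S7. Each product is neutral and holds a five-membered ring with sulfur and nitrogen adjacent. The ring runs S7, N1, C6, C9, C4 and back to S7, and C4 is drawn as a stereocentre.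

Each structure is the one optimised in the gas phase, with the solvent model added by a single-point calculation; all barriers here are electronic energies from one level, B3LYP-D3(BJ)/def2-SVP; two barriers that lie 1.0 kcal/mol or less apart count as too close to call; for either member a barrier is the height above the separated molecules. In the gas phase one finds a barrier of 4.2 kcal/mol for the formyl member and of 5.6 kcal/mol for the pentafluorophenyl member; the formyl member's is the lower by 1.4 kcal/mol. For the formyl member the barrier in a conductor-like polarizable continuum model of acetonitrile is 6.4 kcal/mol, for the pentafluorophenyl member it is 8.2 kcal/mol: the two lie 1.8 kcal/mol apart, and the formyl member has the lower barrier. Set against the gas phase, the conductor-like model of acetonitrile moves the formyl member's barrier by +2.2 kcal/mol and the pentafluorophenyl member's by +2.6 kcal/mol; the gap between the two, counted as the pentafluorophenyl member's barrier less the formyl member's, changes from +1.4 kcal/mol to +1.8 kcal/mol, by 0.4 kcal/mol. Over 522 counted pairs, made of 364 reactions of this class, a barrier's move has a median size of 2.9 kcal/mol, a gap's move one of 0.6 kcal/mol, and eight of ten gaps move by no more than 1.2 kcal/mol; among the 284 pairs with a called gap in the gas phase the order is the same in the conductor-like model of acetonitrile for 235, the other way round for 1 and too close to call for 48; this pair is among those counted. Where a further pair of the class comes in, carry the gap over from the gas phase to the conductor-like model of acetonitrile unchanged and allow 1.2 kcal/mol, which covers eight cases of ten; a single barrier is another matter: its median move, 2.9 kcal/mol, is at least twice the gap's, 0.6 kcal/mol; the 1.2 kcal/mol comes from the spread of the gaps' moves and says nothing of the error of the continuum model. The gap of this pair moves by 0.4 kcal/mol, which lies within the 1.2 kcal/mol that covers eight cases of ten; and the order stands: the lower barrier is the formyl member's in the gas phase and in the conductor-like model of acetonitrile.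

How often such an estimate holds was counted on some computed cases of the class; for further cases it may hold less often.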